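`c1ccc(/[CH:1]=[CH:2]/[CH2:8][SiH3:3])cc1>>c1ccc([C@H:1]([SiH3:3])[CH:2]=[CH2:8])cc1`

`C/[CH:1]=[CH:2]/[CH2:8][SiH3:3]>>C[C@H:1]([CH:2]=[CH2:8])[SiH3:3]`

The two reactions drawn here belong to one class: read from left to right, each is a 1,3-silyl shift of an allylsilane.

One thing differs between the two structures: the group on C1, a phenyl ring in the phenyl member and a methyl group in the methyl member. Note the attachment. In both members this group is bonded straight to C1, an atom that gains a bond, so the change sits on a reacting atom. The rest of the reacting unit is common to both. Each reactant is an allylsilane built on the chain C8, C2, C1. C8 is a methylene carbon carrying the silyl group, whose silicon is labelled Si3 and has three hydrogens, and C2 and C1 are joined by a trans double bond. The phenyl member's reactant has the ring at the alkene end of that chain; the methyl member's reactant is an unbranched four-carbon chain with silicon at one end. The bond changes are shared by both reactions. Si3-C1 forms and Si3-C8 breaks. C2-C1 drops to a single bond and C8-C2 rises to a double bond. In each product, C8 is the methylene end of a terminal vinyl group, and C1 is a stereocentre carrying hydrogen, the silyl group, that vinyl group and the phenyl or methyl group.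

Electronic energy and the gas phase hold for every barrier here; for either member a barrier is the height above the reactant at its lowest located minimum; the geometries come from B3LYP-D3(BJ)/def2-SVP for both levels; at 1.0 kcal/mol or less a gap counts as too close to call.

At B3LYP-D3(BJ)/def2-SVP the calculation gives 48.2 kcal/mol for the phenyl member and 51.0 kcal/mol for the methyl member; the phenyl member's is the lower by 2.8 kcal/mol.

At B3LYP-D3(BJ)/def2-TZVP one finds a barrier of 46.8 kcal/mol for the phenyl member and of 49.7 kcal/mol for the methyl member; the gap is 2.9 kcal/mol, and the lower barrier is the phenyl member's.

With the change of level the phenyl member's barrier moves by -1.4 kcal/mol and the methyl member's by -1.3 kcal/mol; with its sign, as the methyl member's barrier less the phenyl member's, the gap reads +2.8 kcal/mol and then +2.9 kcal/mol: a move of 0.1 kcal/mol.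

With 245 pairs of 186 reactions of this class counted, the median size of a barrier's move is 1.3 kcal/mol, that of a gap's move 0.1 kcal/mol; 0.4 kcal/mol or less holds for eight of ten gaps; among the 158 pairs with a called gap at B3LYP-D3(BJ)/def2-SVP the order is the same at B3LYP-D3(BJ)/def2-TZVP for 149, the other way round for none and too close to call for 9; this pair is among those counted.

With a further pair of the class in view, what the gap is at B3LYP-D3(BJ)/def2-SVP serves as the estimate at B3LYP-D3(BJ)/def2-TZVP, and 0.4 kcal/mol is what eight of ten keep within; against a gap's 0.1 kcal/mol, a barrier's own median move is 1.3 kcal/mol: twice as much or more; how true either level is lies outside these numbers.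

Here the gap moves by 0.1 kcal/mol and so lies within the 0.4 kcal/mol that eight of ten keep; and the order stands: the lower barrier is the phenyl member's at B3LYP-D3(BJ)/def2-SVP and at B3LYP-D3(BJ)/def2-TZVP.

How often such an estimate holds was counted on some computed cases of the class; for further cases it may hold less often.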